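`[Ni:1](<-[C:2]1N(C(C)C)C=CN1C(C)C)([Br:4])[CH2:3][CH2:6]c1ccc2c(c1)S(=O)(=O)C(C(=O)Nc1ccccc1)=C2`

A: The organic partner is an alkyl chain, C3-C6, bound to Ni1 at C3; C6 holds H6 and an aryl ring, which is the benzo ring of a fused cyclic sulfone with an anilide on the carbon beside the sulfur.

B: The whole step reads `[Ni:1](<-[C:2]1N(C(C)C)C=CN1C(C)C)([Br:4])[CH2:3][CH2:6]c1ccc2c(c1)S(=O)(=O)C(C(=O)Nc1ccccc1)=C2>>[NiH:1]<-1(<-[CH2:3]=[CH:6]1c1ccc2c(S(=O)(=O)C(C(=O)Nc3ccccc3)=C2)c1)([Br:4])<-[C:2]1N(C(C)C)C=CN1C(C)C`.

A: What happens here is the loss of a beta hydrogen from a nickel alkyl to the metal.

B: In the starting complex Ni1 carries a diisopropyl imidazolylidene carbene and bromide. An isopropyl group sits on each ring nitrogen of that carbene. At the start H6 and C6 are held by Ni1 in an agostic contact, which the drawing omits.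

A: The origin of energies and structures is OrbMol v2, which is a neural network potential.

B: In the drawing Ni1-H6 forms while C6-H6 breaks; C6 joins Ni1 as part of the bound alkene. All three points were computed with paired spins, as a singlet.

A: This is one step of the cycle, from a complex treated as already formed.

B: At the start C3 stands across Ni1 from C2, at the end the former H6 from Br4, and no rearranged form was examined.

A: The forecaster had the structures, the type of step, the method and a remark on the start, but no number. The forecaster read the start as a neutral nickel alkyl whose open site was already filled by the C6-H6 bond, so much of the cost of bringing the hydrogen to the metal seemed paid, leaving only a short transfer within a tight ring. It judged that C3 lay opposite the strongly donating carbene, which weakened Ni1-C3 and let it slide readily into a side-on alkene contact. Bromide, a weak partner opposite the moving hydrogen, seemed to suit a developing hydride, and it also kept the metal electron-rich. The aryl on C6 was judged able to stabilise the forming double bond and any charge at the benzylic carbon, with its bulk remote from the metal. The isopropyl groups were taken to add only mild crowding. It reasoned that a nickel alkyl with so ready a precursor had a shallow surface and a low barrier. The saddle was pictured as product-like, with the metal-hydrogen contact already tightened almost to a full hydride bond.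

B: How did the metal-hydrogen contact evolve along the path?

A: Ni1-H6 is 1.63 Å in the reactant form, 1.45 Å at the saddle point and 1.44 Å in the product form. For Ni1-H6 at the saddle the forecast stood at 1.48 Å, 0.03 Å too long.

B: And the carbon that gives up this hydrogen?

A: C6-H6 is 1.22 Å in the reactant form. The saddle-point length of C6-H6 is left out, as the method fixes it less well. In the reactant form Ni1-C6 is 2.13 Å.

B: How did the chain respond, at the metal and between its carbons?

A: Ni1-C3 is 1.88 Å in the reactant form and 2.00 Å in the transition state. C3-C6 moves from 1.48 Å in the reactant form to 1.39 Å in the transition state and to 1.36 Å in the product form.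

B: And the carbene and the bromide on Ni1?

A: Ni1-C2 moves from 1.96 Å through 1.91 Å at the transition state to 1.88 Å. At the saddle point Ni1-Br4 is 2.36 Å; it is 2.30 Å in the reactant form and 2.40 Å in the product form. At the transition state the angle C2-Ni1-H6 comes to 85°; it is 91° in the reactant form and 77° in the product form.

B: OrbMol v2 imitates ωB97M-V/def2-TZVPD; a small network taught at that level on like steps corrected its electronic energies.

A: What barrier did the step have to cross?

B: Barriers are counted from the first minimum, in gas-phase electronic energy, unless noted. The path crosses a saddle point 3.5 kcal/mol above the start in electronic energy. The path began from a single starting conformer.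

A: For the barrier in electronic energy the forecast stood at 5.0 kcal/mol, 1.5 kcal/mol too high.

B: The end minus the start is 0.2 kcal/mol in electronic energy, too little to call one the lower. In free energy at 298 K the end lies at 0.0 kcal/mol against the start.

A: The step also carries a free energy barrier of 3.1 kcal/mol at 298 K and one atmosphere (low modes treated after Grimme).

B: The correction enters the electronic energy only, and the thermal terms are the potential's own.

A: Zero-point energy is not part of the electronic energies, while a hydrogen moves in this step.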